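I look at what sits on the reacting atoms. I write the step down as drawn: `Br[c:1]1[cH:7][cH:4]o[cH:5]1.C/[N:9]=[CH:8]/c1ccco1>>C[N:9]1[C@@H:5]2O[C@@H:4]([CH:7]=[C:1]2Br)[C@H:8]1c1ccco1`. In the ring on the left, C1 carries the bromine. C5 stands next to C1 and is bonded to the ring oxygen. C4 is the other carbon on that oxygen. It carries a hydrogen, and its neighbour C7 carries a hydrogen too. The bromine is therefore one bond away from C5 and two bonds away from C4. In the other molecule, N9 carries a methyl group. C8 carries a hydrogen and a furan ring.

Now the bonds. Two bonds form: C4-C8 and C5-N9. C8-N9 drops to a single bond. C1-C5 and C4-C7 each drop to a single bond, and C7-C1 rises to a double bond. In the transition state the reacting atoms form a ring of six atoms, and its shape is endo.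

The step drawn here, read from left to right, is a hetero-Diels-Alder reaction of a diene with a heterodienophile.

I want one number for the barrier, and I see at once that I must choose. Does the number change with the kind of energy? Does it change with the starting point of the count? I fix a baseline and work outward from it.

My baseline is this: the level is ωB97M-V/def2-TZVP//B3LYP-D3(BJ)/def2-SVP in the gas phase, the energies are given in electronic energy and a barrier is counted from the separated molecules, unless something else is named. The saddle point then has a barrier of 28.7 kcal/mol at ωB97M-V/def2-TZVP//B3LYP-D3(BJ)/def2-SVP in the gas phase, in electronic energy, above the separated molecules.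

I go kind by kind, and I keep the separated molecules as my zero for now. Zero-point energy is the vibrational energy that a molecule keeps even in its lowest state. With that term in place, I write down a barrier of 29.9 kcal/mol at ωB97M-V/def2-TZVP//B3LYP-D3(BJ)/def2-SVP in the gas phase, in electronic energy with zero-point energy, above the separated molecules. Enthalpy comes next, with a barrier of 29.3 kcal/mol at ωB97M-V/def2-TZVP//B3LYP-D3(BJ)/def2-SVP in the gas phase, in enthalpy, above the separated molecules. Then I move to free energy and note a barrier of 43.4 kcal/mol at ωB97M-V/def2-TZVP//B3LYP-D3(BJ)/def2-SVP in the gas phase, in free energy (harmonic, 1 atm), above the separated molecules. Now the low modes: I take a barrier of 44.2 kcal/mol at ωB97M-V/def2-TZVP//B3LYP-D3(BJ)/def2-SVP in the gas phase, in free energy (low modes after Grimme, 1 atm), above the separated molecules. The standard state is the last switch. Here I have a barrier of 41.5 kcal/mol at ωB97M-V/def2-TZVP//B3LYP-D3(BJ)/def2-SVP in the gas phase, in free energy (harmonic, 1 M), above the separated molecules. Both switches at once give a barrier of 42.3 kcal/mol at ωB97M-V/def2-TZVP//B3LYP-D3(BJ)/def2-SVP in the gas phase, in free energy (low modes after Grimme, 1 M), above the separated molecules.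

Now the zero itself. The two partners also form a complex, and that minimum at the reactant end of the path is a starting point of its own. From that minimum I read a barrier of 34.4 kcal/mol at ωB97M-V/def2-TZVP//B3LYP-D3(BJ)/def2-SVP in the gas phase, in electronic energy, above the complex of the two partners. In free energy the same start gives a barrier of 38.3 kcal/mol at ωB97M-V/def2-TZVP//B3LYP-D3(BJ)/def2-SVP in the gas phase, in free energy (harmonic, 1 M), above the complex of the two partners.

How far apart do the two zeros lie? Counted from the complex of the two partners the barrier in electronic energy at B3LYP-D3(BJ)/def2-SVP in the gas phase is 7.5 kcal/mol higher than counted from the separated molecules. The depth of the complex is no sharp number here: in a double-zeta basis close partners borrow each other's basis functions, and that lowers both the complex and the transition state by a few kcal/mol against the separated molecules.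

Where does the step lead? The path has a reaction energy of 1.1 kcal/mol at ωB97M-V/def2-TZVP//B3LYP-D3(BJ)/def2-SVP in the gas phase, in electronic energy, between the minima at the two ends of the path. The calculation also reports a reaction energy of 8.2 kcal/mol at B3LYP-D3(BJ)/def2-SVP in the gas phase, in electronic energy, between the minima at the two ends of the path.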